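As drawn, the two reactions share one partner, `[CH2:6]=[CH:1]C(=O)OC`, whose ester group sits on C1. They differ in the diene: `C=CC(=C)C` in the methyl member and `C=CC(=C)Cl` in the chloro member. The labelled change for the methyl member is `C[C:8]([CH:3]=[CH2:4])=[CH2:7].COC(=O)[CH:1]=[CH2:6]>>COC(=O)[C@@H:1]1[CH2:4][CH:3]=[C:8](C)[CH2:7][CH2:6]1`, and the chloro member carries the same labels. C4-C1 and C7-C6 form, and a six-membered ring closes. C3-C8 rises to a double bond, while C4-C3, C8-C7 and C1-C6 each drop to a single bond. The varied group stands on C8. That atom forms no new bond, yet it is joined directly to C7, which does. The ester group, by contrast, stands on C1, an atom that gains one of the two new bonds.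

The forecaster reasoned that the methyl group would push electron density into the diene and improve its orbital match with the ester partner. The forecaster argued that chlorine would pull electron density away and weaken that match. The forecaster judged that this electronic argument should decide between the two. The forecaster expected the methyl member to have the lower barrier, and it reasoned that one group on an internal diene carbon would open a gap of limited size.

What follows is electronic energy at ωB97M-V/def2-TZVP on geometries from B3LYP-D3(BJ)/def2-SVP in the gas phase wherever nothing else is named, with each barrier counted from the separated molecules. The blind forecast that the methyl member would have the lower barrier does not hold: the barrier in electronic energy above the separated molecules at ωB97M-V/def2-TZVP//B3LYP-D3(BJ)/def2-SVP in the gas phase for the chloro member, 16.7 kcal/mol, is lower than that for the methyl member, 17.9 kcal/mol. On the size of the gap, the blind forecast of 2.0 kcal/mol for the gap by which the methyl member would lie below the other, both barriers taken in electronic energy above the separated molecules at ωB97M-V/def2-TZVP//B3LYP-D3(BJ)/def2-SVP in the gas phase, came out 3.2 kcal/mol too large. Going from one member to the other, the barrier in electronic energy above the separated molecules at ωB97M-V/def2-TZVP//B3LYP-D3(BJ)/def2-SVP in the gas phase of the chloro member lies 1.2 kcal/mol below that of the methyl member.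

Each transition state can now be taken bond by bond. The methyl member's transition state is exo, with the ester carbonyl group s-cis to the C1-C6 double bond and the reacting atoms in a ring of six atoms. The chloro member's is exo, with the ester carbonyl group s-cis to that same bond and with a ring of six atoms. The varied group stands one atom away from C7. The bond to ask about is therefore C7-C6, read beside C4-C1. Charges are IAO charges and bond orders are Wiberg bond orders in the IAO basis, at B3LYP-D3(BJ)/def2-SVP. C4-C1 at the transition state of the methyl member, 2.47 Å, is longer than C7-C6, 2.10 Å, and at the transition state of the methyl member, C7-C6 is further along than C4-C1. Turning to the chloro member, C7-C6 at the transition state of the chloro member, 2.09 Å, is shorter than C4-C1, 2.48 Å, and at the transition state of the chloro member, C7-C6 is further along than C4-C1. Across the pair, the two members are about the same in the C4-C1 distance, the C7-C6 distance, the charge on C4, the charge on C7, the charge on C1 and the charge on C6, all at the transition state. As for the place of the saddle point on the path, the transition state is early in both members.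

The step ends in `COC(=O)[C@@H:1]1[CH2:4][CH:3]=[C:8](C)[CH2:7][CH2:6]1` for the methyl member and `COC(=O)[C@@H:1]1[CH2:4][CH:3]=[C:8](Cl)[CH2:7][CH2:6]1` for the chloro member, each with its group still on C8 and the ester group on C1. For these two end points, the reaction energy in electronic energy between the separate, relaxed molecules of the two sides at ωB97M-V/def2-TZVP//B3LYP-D3(BJ)/def2-SVP in the gas phase for the methyl member, -46.9 kcal/mol, is higher than that for the chloro member, -48.2 kcal/mol. Finally, for the two barriers, the barrier in electronic energy above the separated molecules at B3LYP-D3(BJ)/def2-SVP in the gas phase for the methyl member, 11.0 kcal/mol, and that for the chloro member, 10.0 kcal/mol, are about the same.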